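In `C[N-:7][N+:3]#[C:9]C(F)(F)F.[CH:2]#[CH:6]>>C[n:7]1[n:3][c:9](C(F)(F)F)[cH:2][cH:6]1` two bonds have to be made, C9-C2 and N7-C6, and none has to be broken outright. Each new bond joins an end of the chain of N7, N3 and C9 to one carbon of the acetylene unit.

Take the chain in `C[N-:7][N+:3]#[C:9]C(F)(F)F` atom by atom. N7 carries the methyl group and a formal negative charge. N3 carries a formal positive charge and is bonded to N7 on one side and, by a triple bond, to C9 on the other. C9 carries the trifluoromethyl group, and this gives it two neighbours as drawn: N3 and the carbon of that group. N7 likewise has two neighbours, N3 and the methyl carbon.

The partner, `[CH:2]#[CH:6]`, is acetylene: C2 and C6 each bear one hydrogen and share a triple bond. C2 and C6 are equivalent as drawn, so the two ends of the chain meet the same kind of carbon.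

Now read the right-hand side, `C[n:7]1[cH:6][cH:2][c:9](C(F)(F)F)[n:3]1`. It is a five-membered ring of N7, N3, C9, C2 and C6, and it bears no formal charges. N7 has three neighbours: N3, C6 and the methyl carbon. C9 also has three: N3, C2 and the carbon of the trifluoromethyl group. C2 and C6 each keep their hydrogen. C9-N3 and C2-C6 are drawn there as ring bonds, with no triple bond left anywhere in the ring.

C9-C2 and N7-C6 form in the same step, and at its saddle point the reacting atoms form a ring of five atoms. What the structures leave open is the height of the barrier to this saddle point.

No structure was relaxed in a solvent: each number there rests on single points at the gas-phase geometries and is set against the gas phase; energies are electronic, at B3LYP-D3(BJ)/def2-SVP, the barrier counted from the complex of the two partners; 0.5 kcal/mol or less counts as about the same. The calculation finds a barrier of 7.7 kcal/mol in the gas phase. In the conductor-like model acetonitrile raises the barrier by 0.9 kcal/mol and toluene raises it by 0.5 kcal/mol: the second counts as about the same as in the gas phase. In SMD acetonitrile raises the barrier by 0.9 kcal/mol and toluene raises it by 0.6 kcal/mol. For each solvent the two continuum models, the conductor-like one and SMD, give barriers within 0.5 kcal/mol of each other. The charges are IAO charges. The labelled atoms are the five of the ring as drawn, N7, N3 and C9 of the chain and C2 and C6 of acetylene: C9-C2 and N7-C6 form at them, and N3-N7, C9-N3 and C2-C6 are the existing bonds among them that change in order. At the transition state the labelled atoms bear 0.17 e less charge, signs aside, than at the reactant end of the path. Take 100 steps computed alike whose labelled atoms bear over 0.10 e less charge, signs aside, at the transition state: acetonitrile in the conductor-like model lowers the barrier in 31 of them, leaves it about the same in 35 and raises it in 34; this step is among the 34 with the higher barrier; in SMD acetonitrile raises this step's barrier.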